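Here is the step as drawn: `COC(=O)C[S@@:2](=O)[O:3][CH2:7][CH:4]=[CH2:6]>>COC(=O)C[S@:2](=O)([CH2:6][CH:4]=[CH2:7])=[O:3]`. The step drawn here, read from left to right, is a [2,3] rearrangement of an allyl sulfinate to an allyl sulfone. Which bonds have to be made and which broken? C6-S2 forms and C7-O3 breaks. What are you looking at on the left? An allyl sulfinate: S2 carries O3 by a single bond, a further oxygen by a double bond, and a methylene group that bears a methyl ester. O3 is bonded to C7, a methylene carbon, and C7 is bonded to C4, which carries one hydrogen and is double-bonded to C6, the terminal methylene carbon. And on the right? An allyl sulfone: S2 carries two doubly bonded oxygens, one of them O3, plus C6 and the methylene group with the ester. Look at how the allyl unit is attached: through C7 on the left, through the opposite end, C6, on the right. Where does its double bond stand? C6-C4 drops to a single bond and C4-C7 rises to a double bond, which makes C7 the terminal methylene carbon. At sulfur, O3-S2 rises to a double bond. Each reaction energy is taken between the reactant and the product, each at its lowest located minimum; the geometries come from B3LYP-D3(BJ)/def2-SVP and stay the same at both levels; the energies are electronic, in the gas phase. For this step the calculation gives a reaction energy of -8.4 kcal/mol at M06-2X/def2-TZVP and of -10.7 kcal/mol at ωB97M-V/def2-TZVP, a shift of -2.3 kcal/mol. Within the class, over 97 counted steps, the shift has a median of -2.1 kcal/mol, eight of ten from -2.4 kcal/mol to -1.8 kcal/mol; this step is among those counted and lies inside that span. As to a further step of the class, take 2.1 kcal/mol off the value at M06-2X/def2-TZVP, and the result estimates that step's reaction energy at ωB97M-V/def2-TZVP; 0.3 kcal/mol is the margin, that span's farthest reach from its median; the margin tells how well the one level can stand in for the other in this class, not how accurate either is. Applied to this step, the rule turns -8.4 kcal/mol into -10.5 kcal/mol (less 2.1 kcal/mol); the calculation at ωB97M-V/def2-TZVP has -10.7 kcal/mol; the two values lie 0.2 kcal/mol apart, inside the margin.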